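`O=[C:8]=[CH:9]Cl.CC(C)[CH:6]=[O:4]>>CC(C)[C@H:6]1[C@@H:9](Cl)[C:8](=O)[O:4]1`

`O=[C:8]=[CH:9]Cl.C[CH:6]=[O:4]>>C[C@@H:6]1[C@H:9](Cl)[C:8](=O)[O:4]1`

As drawn, from left to right, either reaction is a [2+2] cycloaddition of a ketene with a carbonyl compound to a beta-lactone.

One swap separates the two drawings: the isopropyl member has an isopropyl group on C6, and the methyl member has a methyl group there. C6 is itself a reacting atom, the one that takes on the new bond to C9. The shared partner is chloroketene: C8 is its central carbon, double-bonded to its oxygen and to C9, and C9 carries the chlorine. The other partner is an aldehyde, isobutyraldehyde in the isopropyl member and acetaldehyde in the methyl member, with C6 and O4 as its carbonyl atoms. Both reactions make the same changes: C9-C6 forms and C8-O4 forms, while C9-C8 drops to a single bond and C6-O4 drops to a single bond. Each product is a four-membered lactone ring. Its ring path runs C6, C9, C8, O4, with chlorine on C9, the carbonyl oxygen on C8 and the varied group on C6.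

The numbers compared are electronic energies in the gas phase; each structure is the one optimised at B3LYP-D3(BJ)/def2-SVP, whatever the level of its energy; a barrier means, for both members, the height above the separated molecules; which barrier is the lower is said only for gaps over 1.0 kcal/mol. The isopropyl member's barrier stands at 13.3 kcal/mol and the methyl member's at 14.2 kcal/mol at B3LYP-D3(BJ)/def2-SVP; the gap, 0.9 kcal/mol, is too close to call. For the isopropyl member the barrier at B3LYP-D3(BJ)/def2-TZVP is 15.7 kcal/mol, for the methyl member it is 16.8 kcal/mol: the two lie 1.1 kcal/mol apart, and the isopropyl member has the lower barrier. With the change of level the isopropyl member's barrier moves by +2.4 kcal/mol and the methyl member's by +2.6 kcal/mol; with its sign, as the methyl member's barrier less the isopropyl member's, the gap reads +0.9 kcal/mol and then +1.1 kcal/mol: a move of 0.2 kcal/mol. Across 461 counted pairs of 357 reactions in this class, the median size of a barrier's move is 2.8 kcal/mol, that of a gap's move 0.4 kcal/mol; 0.8 kcal/mol or less is the move of eight gaps in ten; where the gap is called at B3LYP-D3(BJ)/def2-SVP, in 338 pairs, the order holds at B3LYP-D3(BJ)/def2-TZVP in 323, turns in none and is too close to call in 15; the count takes in this pair too. Should a further pair of this class come up, the gap at B3LYP-D3(BJ)/def2-TZVP is usually found within 0.8 kcal/mol of the gap at B3LYP-D3(BJ)/def2-SVP; a barrier by itself moves by 2.8 kcal/mol in the median, at least twice as far as a gap (0.4 kcal/mol); none of these numbers says how accurate either level is. Worked on this pair: a move of 0.2 kcal/mol, within the allowance of 0.8 kcal/mol; the order of the two is too close to call at B3LYP-D3(BJ)/def2-SVP and called at B3LYP-D3(BJ)/def2-TZVP, with the isopropyl member the lower.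

How often such an estimate holds was counted on some computed cases of the class; for further cases it may hold less often.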